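`COc1ccc([C:1]2=[C:6](C(F)(F)F)[CH2:3][S:2](=O)(=O)[CH2:9]2)cc1>>COc1ccc([C:1]([C:6](C(F)(F)F)=[CH2:3])=[CH2:9])cc1.O=[S:2]=O`

`COC(=O)[C:1]1=[C:6](C(F)(F)F)[CH2:3][S:2](=O)(=O)[CH2:9]1>>COC(=O)[C:1]([C:6](C(F)(F)F)=[CH2:3])=[CH2:9].O=[S:2]=O`

One class holds both reactions shown: taken from left to right as drawn, either one is a cheletropic loss of sulfur dioxide from a 3-sulfolene to a diene.

One swap separates the two drawings, and it is the group on C1: 4-methoxyphenyl in the 4-methoxyphenyl member, methoxycarbonyl in the methoxycarbonyl member. Left-hand side, for each member: a single molecule built on a five-membered ring, closed through a sulfur that carries two oxygens. Going round that ring by label: C1, C6, C3, S2, C9, then back to C1. C6-C1 is the ring's double bond, and C3 and C9 are the methylene carbons bonded to S2. Right-hand side, for each member: two separate molecules, sulfur dioxide and an open-chain diene. Sulfur dioxide is S2 with its two oxygens. The diene runs C9, C1, C6, C3, with C9 and C3 as its methylene ends. Note for later: C3-S2 breaks and C9-S2 breaks, and the ring is gone with them. C3-C6 rises to a double bond. C1-C9 rises to a double bond. C6-C1 drops to a single bond. Now the changed group: it sits directly on C1, an atom whose bonds change, on both sides. On the left, C1 is a double-bonded ring carbon, next to C9, which carries S2. On the right, C1 is an inner carbon of the diene, double-bonded to C9 and single-bonded to C6.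

Only the level changes; the reaction energies stay electronic and in the gas phase; two reaction energies within 1.0 kcal/mol of each other are too close to call; otherwise the more negative one is named as the lower; reactants and products keep the structures optimised at B3LYP-D3(BJ)/def2-SVP, at whichever level their energy is computed; one definition serves both members: right-hand side less left-hand side, taken between the separate, relaxed molecules of the two sides.

Taken at B3LYP/def2-SVP, the reaction energy is 2.4 kcal/mol in the 4-methoxyphenyl member's case and -0.5 kcal/mol in the methoxycarbonyl member's; the difference comes to 2.9 kcal/mol, and the lower value belongs to the methoxycarbonyl member.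

At B3LYP-D3(BJ)/def2-SVP, 9.0 kcal/mol is computed as the reaction energy of the 4-methoxyphenyl member, 6.3 kcal/mol as that of the methoxycarbonyl member: the methoxycarbonyl member is lower in reaction energy by 2.7 kcal/mol.

Subtracting the 4-methoxyphenyl member's reaction energy from the methoxycarbonyl member's gives the energy of a formal exchange: the methoxycarbonyl member's reaction forwards, the 4-methoxyphenyl member's backwards.

As the level changes, the 4-methoxyphenyl member's reaction energy shifts by +6.6 kcal/mol, the methoxycarbonyl member's by +6.8 kcal/mol; the difference reads -2.9 kcal/mol at B3LYP/def2-SVP and -2.7 kcal/mol at B3LYP-D3(BJ)/def2-SVP and so changes by 0.2 kcal/mol.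

In this class, where 397 pairs of 293 reactions are counted, this change of level shifts a reaction energy by 7.8 kcal/mol and the difference within a pair by 0.3 kcal/mol, median sizes; in eight pairs out of ten the difference changes by at most 0.9 kcal/mol; for the 300 pairs that can be ranked at B3LYP/def2-SVP, the ranking at B3LYP-D3(BJ)/def2-SVP is the same in 284, reversed in none and too close to call in 16; this pair is part of that count.

Looking ahead to the next pair of this class, carry the difference at B3LYP/def2-SVP over unchanged; eight times out of ten the difference at B3LYP-D3(BJ)/def2-SVP lies within 0.9 kcal/mol of that; in 284 of the 300 ranked pairs the lower member stays the same; one reaction energy alone shifts by 7.8 kcal/mol in the median, at least double the 0.3 kcal/mol of a difference; what is measured is the change of level, not the error of either level.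

Carried over unchanged, this pair's difference would be off by 0.2 kcal/mol, within the 0.9 kcal/mol allowed; the ranking is the same both times: the methoxycarbonyl member lies lower at B3LYP/def2-SVP and at B3LYP-D3(BJ)/def2-SVP.

How often such an estimate holds was counted on some computed cases of the class; for further cases it may hold less often.

The def2-SVP basis is too small for the bonds of oxidised sulfur. B3LYP-D3(BJ)/def2-SVP puts the reaction energies too low: on the same geometries ωB97M-V/def2-TZVP gives +17.3 kcal/mol for the 4-methoxyphenyl member and +14.4 kcal/mol for the methoxycarbonyl member.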